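`C[C:3](=[CH2:4])[CH2:5][B-:2](F)(F)[N+:7](C)=[CH2:9]`

Six atoms, B2, C5, C3, C4, C9 and N7, form the ring in which the bonds change, and their labels stand in the reaction as drawn: `C[C:3](=[CH2:4])[CH2:5][B-:2](F)(F)[N+:7](C)=[CH2:9]>>C[C:3]([CH2:4][CH2:9][N:7](C)[B:2](F)F)=[CH2:5]`. As drawn, from left to right, this step is a transfer of the allyl group from boron to the imine carbon within the adduct of an allylborane with an imine, over a ring of six, giving an aminoborane. Read from the structures, the left side carries a negative formal charge on B2 and a positive one on N7, with N7 joined to B2 and double-bonded to C9; the right side carries no formal charge. C4-C9 forms in this step and C5-B2 breaks. C3-C5 rises to a double bond, C4-C3 drops to a single bond, and N7-C9 drops to a single bond as well.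

One saddle point joins these two structures, and its height can be quoted in several ways. How high does it stand above the reactant? What becomes of that figure as the kind of energy changes, and what becomes of it as the level of theory changes on unchanged geometries?

The starting convention needs stating. The setting, unless another is named: electronic energy, ωB97M-V/def2-TZVP//B3LYP-D3(BJ)/def2-SVP, the gas phase, with a barrier measured from the reactant at its lowest located minimum. On that footing the calculation finds a barrier of 6.9 kcal/mol above the reactant at its lowest located minimum, in electronic energy at ωB97M-V/def2-TZVP//B3LYP-D3(BJ)/def2-SVP in the gas phase.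

The kinds of energy come next, beginning from that bare electronic energy. Zero-point energy enters first, and the computed step then shows a barrier of 7.1 kcal/mol above the reactant at its lowest located minimum, in electronic energy with zero-point energy at ωB97M-V/def2-TZVP//B3LYP-D3(BJ)/def2-SVP in the gas phase. Turning to enthalpy, the climb stands at a barrier of 6.4 kcal/mol above the reactant at its lowest located minimum, in enthalpy at ωB97M-V/def2-TZVP//B3LYP-D3(BJ)/def2-SVP in the gas phase. The harmonic free energy brings a barrier of 8.1 kcal/mol above the reactant at its lowest located minimum, in free energy (harmonic, 1 atm) at ωB97M-V/def2-TZVP//B3LYP-D3(BJ)/def2-SVP in the gas phase. Treating the low modes after Grimme gives a barrier of 7.8 kcal/mol above the reactant at its lowest located minimum, in free energy (low modes after Grimme, 1 atm) at ωB97M-V/def2-TZVP//B3LYP-D3(BJ)/def2-SVP in the gas phase. The standard state of a free energy for a dissolved species is the reference concentration at which that species is taken to stand, so that free energies can be compared on one common footing. The two free energies so far refer to a pressure, and the next two refer to a concentration. The harmonic treatment on that standard state comes to a barrier of 8.1 kcal/mol above the reactant at its lowest located minimum, in free energy (harmonic, 1 M) at ωB97M-V/def2-TZVP//B3LYP-D3(BJ)/def2-SVP in the gas phase. With the low modes after Grimme, the step shows a barrier of 7.8 kcal/mol above the reactant at its lowest located minimum, in free energy (low modes after Grimme, 1 M) at ωB97M-V/def2-TZVP//B3LYP-D3(BJ)/def2-SVP in the gas phase.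

The kind of energy now stays electronic, and the level of theory varies on fixed structures. Level after level on the same structures (the saddle point and the minima on both sides, from B3LYP-D3(BJ)/def2-SVP), the barrier in electronic energy above the reactant at its lowest located minimum in the gas phase reads 4.0 kcal/mol at B3LYP-D3(BJ)/def2-SVP, 5.4 kcal/mol at B3LYP-D3(BJ)/def2-TZVP, 5.1 kcal/mol at ωB97X-D/def2-SVP, 6.4 kcal/mol at ωB97X-D/def2-TZVP and 6.9 kcal/mol at ωB97M-V/def2-TZVP. Each of the other levels can also be set against the level of the geometry itself. The basis set alone changes in the first comparison: with B3LYP-D3(BJ)/def2-SVP as the reference, B3LYP-D3(BJ)/def2-TZVP//B3LYP-D3(BJ)/def2-SVP gives a barrier, counted from the reactant at its lowest located minimum, that is 1.4 kcal/mol higher, in electronic energy in the gas phase. The functional alone changes in the second: with B3LYP-D3(BJ)/def2-SVP as the reference, ωB97X-D/def2-SVP//B3LYP-D3(BJ)/def2-SVP gives a barrier, counted from the reactant at its lowest located minimum, that is 1.1 kcal/mol higher, in electronic energy in the gas phase. Both change in the third: with B3LYP-D3(BJ)/def2-SVP as the reference, ωB97X-D/def2-TZVP//B3LYP-D3(BJ)/def2-SVP gives a barrier, counted from the reactant at its lowest located minimum, that is 2.4 kcal/mol higher, in electronic energy in the gas phase.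

What remains is where the step leads: the aminoborane `[CH2:5]=[C:3](C)[CH2:4][CH2:9][N:7](C)[B:2](F)F`, with N7 bonded to B2 and to C9. The step shows a reaction energy that comes to -23.5 kcal/mol between the minima at the two ends of the path, in electronic energy at B3LYP-D3(BJ)/def2-SVP in the gas phase. The path ends with a reaction energy that comes to -24.7 kcal/mol between the minima at the two ends of the path, in electronic energy at ωB97M-V/def2-TZVP//B3LYP-D3(BJ)/def2-SVP in the gas phase.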